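How high is the barrier when this cyclobutane loses its nitrogen group, and how do I read that number?

Start from the groups on and next to the reacting atoms, as drawn in `CC1(C)C[CH:2]([N+:9](C)(C)[O-:7])[CH2:6]1>>CC1(C)C[CH:2]=[CH:6]1.C[N:9](C)[OH:7]`. The step drawn here, read from left to right, is a Cope elimination. The reactant is a four-membered carbon ring. C2, a ring carbon with one hydrogen of its own, carries N9, a positively charged nitrogen with two methyl groups and the negatively charged oxygen O7. C6 is a ring neighbour of C2 and carries two hydrogens, one of them H6. The other ring neighbour of C6 is a carbon with two methyl groups, and a methylene group joins that carbon to C2.

C2-N9 breaks, which separates the nitrogen group from the ring. H6-C6 breaks as well, and H6-O7 forms on the oxygen held by N9. C6-C2 rises to a double bond. The hydrocarbon product is a cyclobutene, and C2 and C6 each bear one hydrogen on that new double bond. The second product is uncharged dimethylhydroxylamine, in which N9 bears two methyl groups and O7, and O7 bears the former H6.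

Both barriers count from the reactant at its lowest located minimum, at B3LYP-D3(BJ)/def2-SVP, with geometries and harmonic frequencies of that level, as an ideal gas at 298.15 K and 1 atm; in this class one molecule passes through the saddle point. Zero-point energy, thermal enthalpy and entropy all change on the way up; the first two changes, and minus the temperature times the third, make the electronic barrier a free energy of activation. A correction of -4.6 kcal/mol leads from this step's barrier of 25.7 kcal/mol in electronic energy to 21.1 kcal/mol in free energy. One molecule keeps its translation and nearly all its rotation: the entropy term alone comes to -0.1 kcal/mol. 86 of this class's steps give a median correction of -4.5 kcal/mol; their middle four fifths span -5.5 kcal/mol to -3.5 kcal/mol; the step told here lies inside that range. On a further step of the class take 4.5 kcal/mol off the electronic barrier and keep a margin of 1.0 kcal/mol: that held in at least four of five counted steps. Applied here the rule yields 21.2 kcal/mol, the calculation 21.1 kcal/mol; that leaves 0.1 kcal/mol, which is inside the margin. B3LYP-D3(BJ)/def2-SVP puts this step's electronic barrier too low: on the same geometries ωB97M-V/def2-TZVP gives 34.5 kcal/mol.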